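Look at the reactant with me, `CC(=O)N[C@:5](C)([CH2:8][CH:3]=[CH2:7])[CH:6]=[CH2:4]`, and start with what hangs on the reacting atoms. C5 has four substituents: a methyl group, the nitrogen of an acetamido group, the vinyl group made of C6 and C4, and the allyl chain that starts at C8. C4 and C7 are the two terminal alkene carbons. Nothing but hydrogen sits on C3, C7, C6, C4 or C8.

What has to happen to reach `CC(=O)N/[C:5](C)=[CH:6]\[CH2:4][CH2:7][CH:3]=[CH2:8]`? C7-C4 forms. C8-C5 breaks. C5-C6 rises to a double bond, and so does C3-C8. C7-C3 drops to a single bond, and C6-C4 does the same. In the product the nitrogen stands on the alkene carbon C5. The six reacting atoms form a ring at the transition state, and its shape is a chair.

What would you say with only the drawings in hand? A forecaster who saw no number reasoned that the nitrogen lone pair could support C5 as its bond to C8 stretches. It reasoned that a donor at that carbon should make the transition state more dissociative, so C8-C5 would change before C7-C4. The forecaster judged the step to be energy-releasing, since the nitrogen would be conjugated with the new double bond and that alkene would carry more substituents. From assisted cleavage and released energy it expected an early transition state. It expected a barrier below that of the unsubstituted parent diene. The forecaster pictured only one transition state and no intermediate, so the path should run in one stage.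

Now we walk the path. Two conventions come with us. One concerns energy: what follows is electronic energy at B3LYP-D3(BJ)/def2-SVP in the gas phase wherever nothing else is named, with each barrier counted from the minimum at the reactant end of the path. The other concerns bonding: by bond order is meant the Wiberg bond order in the IAO basis.

Where does the top of the path lie? Keep your eye on the two ends of the ring, C7-C4 on one side and C8-C5 on the other. There 49% into the stretch of the path in which the bonds change, the electronic energy at B3LYP-D3(BJ)/def2-SVP in the gas phase stands at 28.0 kcal/mol above the minimum at the reactant end of the path; C7-C4 is 2.19 Å long (bond order 0.40), C8-C5 is 2.14 Å long (0.42). As for where that top sits, the blind forecast that the transition state would be early does not hold: judged by how far the bond changes have come, the transition state is central.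

How high is it? The path's own summit amounts to a barrier of 28.0 kcal/mol in electronic energy above the minimum at the reactant end of the path at B3LYP-D3(BJ)/def2-SVP in the gas phase. A second energy evaluation on the same geometry yields a barrier of 36.0 kcal/mol in electronic energy above the minimum at the reactant end of the path at ωB97M-V/def2-TZVP//B3LYP-D3(BJ)/def2-SVP in the gas phase. On the height, the blind forecast of 26.0 kcal/mol for the barrier in electronic energy above the minimum at the reactant end of the path at B3LYP-D3(BJ)/def2-SVP in the gas phase lies 2.0 kcal/mol under the calculated value and counts as a hit.

Which of the two sigma bonds moves ahead of the other? The blind forecast that C8-C5 would change before C7-C4 along the path has the numbers leaning for it: the bond orders at the transition state put the breaking of C8-C5 ahead, though the lead is not wide enough on every measure for a firm call.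

Go on toward the product end and look at the same two distances again, with the energy beside them. Here 96% into the stretch of the path in which the bonds change, the electronic energy at B3LYP-D3(BJ)/def2-SVP in the gas phase stands at 7.3 kcal/mol above the minimum at the reactant end of the path; C7-C4 is 1.65 Å long (bond order 0.91), C8-C5 is 2.54 Å long (0.06).

One question is left: does the path pause anywhere between these points? Regarding the shape of the path, the blind forecast that the path would run in one stage holds: along the path the bonds change in one stage.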